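The bonds we have to make and break stand in this drawing, so we put it on the board whole: `[C@H]1(C)C2CC(C(C=2/C=C(C)\[C:6]([O:2][CH2:1][CH:7]=[CH2:3])=[CH:8]/C1)=O)(C)C>>C1(C2=C([C@H](C)C[C@H:8]([CH2:3][CH:7]=[CH2:1])[C:6](=[O:2])/C(C)=C\2)CC1(C)C)=O`. C3-C8 forms and C1-O2 breaks. Read left to right, the step is the Claisen rearrangement of an allyl enol ether.

Let us read the atoms one at a time. C1 is a methylene carbon bonded to O2, C7 is its neighbour, and C3 is the terminal methylene carbon, joined to C7 by a double bond. O2 sits on C6, and C6 is joined by a double bond to C8, which bears one hydrogen. The other ring neighbour of C6 carries a methyl group, and the other ring neighbour of C8 is a methylene carbon. The larger ring in the drawing has eight atoms, and a five-membered ring holding a ketone and two methyl groups is fused to it.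

Setting the two drawings side by side, C6-C8 drops to a single bond, O2-C6 becomes a double bond, C7-C1 turns into a double bond, and C3-C7 becomes single. In the product, C6 is a ketone carbon and C8 carries the three-carbon chain through C3.

How long are the two reacting bonds at the transition state? The old bond C1-O2 comes with a C1-O2 distance of 1.42 Å at the reactant end, and the new bond C3-C8 comes with C3-C8 at 1.54 Å in the path's last minimum. The transition state has C3-C8 at 2.22 Å and C1-O2 at 1.88 Å in the transition state.

And how much bonding do those distances carry? A word on the bonding: bond orders are Wiberg values, taken from GFN2-xTB. The two reacting bonds show a bond order of 0.33 for C3-C8 at the transition state and a bond order of 0.47 for C1-O2. In the three-carbon chain we find a bond order of 1.36 for C7-C1 and a bond order of 1.55 for C3-C7. Around C6 we find a bond order of 1.43 for C6-C8 and a bond order of 1.35 for O2-C6.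

Now, what is the barrier, and where does the step finish? One note on the energies: barriers start from the reactant-side minimum, as gas-phase electronic energy, except where stated. The source of the energies and coordinates is OrbMol v2, which is a neural network potential. For this rearrangement the calculation finds a barrier that comes to 31.5 kcal/mol. The step carries a reaction energy of -15.9 kcal/mol between the path's two minima. The barrier belongs to one initial conformer. The potential was built to copy ωB97M-V with def2-TZVPD. One shift fitted to DFT on like steps lowered the energy of the saddle point by three tenths of a kcal/mol.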